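How high is the barrier of the step `CC(=O)N(C)[C:1]1=[CH:2][C@@H:9](C)[O:4]1>>CC(=O)N(C)[C:1](/[CH:2]=[CH:9]/C)=[O:4]`, and what does it come to at other levels of theory when the optimised structures of one level are kept?

C1 carries a nitrogen, and that nitrogen bears a methyl group and an acetyl group. C2 carries one hydrogen and is joined to C1 by the double bond of the ring. C9 carries one hydrogen and a methyl group and is a stereocentre, and O4 links C9 back to C1. The ring as drawn has four atoms: C1, C2, C9 and O4.

Reading across to the right-hand side, O4-C9 breaks, so the ring opens. O4-C1 rises to a double bond, and C1 becomes a carbonyl carbon attached to the nitrogen, which now carries two acyl groups. C2-C9 rises to a double bond, drawn trans, and C1-C2 drops to a single bond. C9 is no longer a stereocentre in the product.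

The step drawn here, read from left to right, is a four-electron ring opening of a 2H-oxete.

The saddle point and the minima on both sides were optimised at B3LYP-D3(BJ)/def2-SVP, and every other level in this answer is a single point on those structures. Two questions stand open. How high is the barrier to this opening, and what separates the two sides in energy? And how far do these numbers differ from level to level?

Barriers are counted from the reactant at its lowest located minimum; unless something else is named they are given in electronic energy, in the gas phase, at B3LYP-D3(BJ)/def2-SVP. The calculation places the step at an 18.7 kcal/mol barrier in electronic energy above the reactant at its lowest located minimum at B3LYP-D3(BJ)/def2-SVP in the gas phase. For the change from ring to open chain, the optimised minima yield a -33.2 kcal/mol reaction energy in electronic energy between the separate, relaxed molecules of the two sides at B3LYP-D3(BJ)/def2-SVP in the gas phase.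

Take first the level whose name carries the same basis set as the geometry's own level, PBE0-D3(BJ)/def2-SVP. Its single points give a 22.0 kcal/mol barrier in electronic energy above the reactant at its lowest located minimum at PBE0-D3(BJ)/def2-SVP//B3LYP-D3(BJ)/def2-SVP in the gas phase. For the two sides they give a -28.7 kcal/mol reaction energy in electronic energy between the separate, relaxed molecules of the two sides at PBE0-D3(BJ)/def2-SVP//B3LYP-D3(BJ)/def2-SVP in the gas phase. Going from B3LYP-D3(BJ)/def2-SVP to PBE0-D3(BJ)/def2-SVP//B3LYP-D3(BJ)/def2-SVP, in electronic energy in the gas phase, raises the barrier, counted from the reactant at its lowest located minimum, by 3.3 kcal/mol.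

Two levels remain, and their names carry a different basis set from the one used so far. What does M06-2X/def2-TZVP make of this saddle point? Its single points yield a 24.2 kcal/mol barrier in electronic energy above the reactant at its lowest located minimum at M06-2X/def2-TZVP//B3LYP-D3(BJ)/def2-SVP in the gas phase. The two sides stand at a -28.6 kcal/mol reaction energy in electronic energy between the separate, relaxed molecules of the two sides at M06-2X/def2-TZVP//B3LYP-D3(BJ)/def2-SVP in the gas phase. Going from B3LYP-D3(BJ)/def2-SVP to M06-2X/def2-TZVP//B3LYP-D3(BJ)/def2-SVP, in electronic energy in the gas phase, raises the barrier, counted from the reactant at its lowest located minimum, by 5.5 kcal/mol.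

The last level carries the same basis set in its name as the one just treated. Here the saddle point comes out at a 21.8 kcal/mol barrier in electronic energy above the reactant at its lowest located minimum at ωB97X-D/def2-TZVP//B3LYP-D3(BJ)/def2-SVP in the gas phase. The two sides stand at a -29.4 kcal/mol reaction energy in electronic energy between the separate, relaxed molecules of the two sides at ωB97X-D/def2-TZVP//B3LYP-D3(BJ)/def2-SVP in the gas phase. Going from B3LYP-D3(BJ)/def2-SVP to ωB97X-D/def2-TZVP//B3LYP-D3(BJ)/def2-SVP, in electronic energy in the gas phase, raises the barrier, counted from the reactant at its lowest located minimum, by 3.1 kcal/mol.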